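What could the forecaster see, and what not? It saw the drawn structures, `C=C([C:3](N)=[O:9])N(C)C` and `[H][H]` on one side and `C=C(C(N)O)N(C)C` on the other, together with the bonds that change. It saw no energy, no length and no geometry of the saddle point.

The drawing itself says this. C3-Ha forms, O9-Hb forms, Hb-Ha breaks, and C3-O9 drops to a single bond. The four reacting atoms, C3, O9, Hb and Ha, make a ring of four at the transition state. C3 carries an amino group, and its other neighbour is an alkene carbon that bears a dimethylamino group.

What did the forecaster make of this? The forecaster reasoned that nothing besides the carbonyl group helps to cleave the hydrogen molecule. It reasoned that a ring of four atoms would give poor overlap between the breaking bond and the carbonyl group. The forecaster argued that the lone pair of the amino group should make C3 a weaker acceptor of a hydride-like hydrogen. In the forecaster's view the dimethylamino group would push electron density through the alkene toward the carbonyl group, and it thought that this would stabilise the reactant, but the premise is mistaken: both groups sit on the same alkene carbon, so the density goes to the terminal alkene carbon instead. The barrier was expected to stand above that of a simple aldehyde or ketone. For the geometry, the forecaster pictured a bond between the two hydrogens that would be stretched but not broken. The new bond from carbon to hydrogen was expected to be long still. The forecaster judged that the energy change would be slight and that the hydrogen molecule would be substantially activated, and it concluded that the transition state should be central.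

What has to be known first is the geometry. The calculation gives 2.03 Å for C3-Ha and 1.09 Å for O9-Hb and 1.27 Å for Hb-Ha at the transition state.

How far has each bond changed there? That question needs a definition: charges are IAO charges and bond orders are Wiberg bond orders in the IAO basis, at B3LYP-D3(BJ)/def2-SVP on the data set's geometries. On the two new bonds: C3-Ha has made 22% of its change in bond order at the transition state, and O9-Hb has made 61% of its change in bond order. On the bond that breaks: Hb-Ha has made 72% of its change in bond order. The average comes next: on average the three forming and breaking bonds stand at 52% of their change in bond order. For the charges on the two hydrogens the calculation gives -0.43 e on Ha and 0.29 e on Hb.

How high is the barrier, and counted how? Here barriers are counted from the separate reactants, each as the data set optimised it on its own; unless something else is named they are given in electronic energy, in the gas phase, at B3LYP-D3/TZVP. The energies are the RGD1 data set's own, at B3LYP-D3/TZVP; the set assigned the saddle point to this reaction with a trained classifier and reports no path followed from it at a DFT level; bond orders and charges are ours, at B3LYP-D3(BJ)/def2-SVP on the data set's geometries. The calculation gives a barrier of 71.0 kcal/mol in electronic energy at B3LYP-D3/TZVP in the gas phase (above the separate reactants, each as the data set optimised it on its own). Between the two sides it gives a reaction energy of -1.4 kcal/mol in electronic energy at B3LYP-D3/TZVP in the gas phase (between the molecules of the two sides, each as the data set optimised it on its own). For the back reaction it gives a reverse barrier in electronic energy at B3LYP-D3/TZVP in the gas phase (above the product as the data set optimised it on its own) that comes to 72.3 kcal/mol.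

Now the verdicts, item by item. On the height: the blind forecast of 85.0 kcal/mol for the barrier in electronic energy at B3LYP-D3/TZVP in the gas phase (above the separate reactants, each as the data set optimised it on its own) lies 14.0 kcal/mol over the calculated value. On the new bond to carbon: the blind forecast of 1.55 Å for C3-Ha at the transition state is 0.48 Å shorter than the calculated value. On the bond between the hydrogens: the forecast of 1.05 Å for Hb-Ha is 0.22 Å shorter than the calculated value. On the position of the saddle point: the blind forecast that the transition state would be central holds: the saddle point is central.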